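Start with the two molecules as drawn. `C[C:2]([CH:8]=[CH2:7])=[CH2:6]` is the diene: a methyl group sits on C2, C6 is the methylene end joined directly to C2, and C7 is the methylene end joined to C8. The other molecule, `CO/[CH:5]=[CH:3]/C#N`, is an alkene with a methoxy group on C5 and a cyano group on C3, trans across the double bond.

Both ends of the diene have to find a carbon of the alkene, and there are two ways to pair them. In the para pairing C6-C5 and C7-C3 form, as in `C[C:2]([CH:8]=[CH2:7])=[CH2:6].CO/[CH:5]=[CH:3]/C#N>>CO[C@@H:5]1[CH2:6][C:2](C)=[CH:8][CH2:7][C@H:3]1C#N`. In the meta pairing C7-C5 and C6-C3 form, as in `C[C:2]([CH:8]=[CH2:7])=[CH2:6].CO/[CH:5]=[CH:3]/C#N>>CO[C@H:5]1[CH2:7][CH:8]=[C:2](C)[CH2:6][C@@H:3]1C#N`. On every path C8-C2 rises to a double bond, C7-C8 drops to a single bond, C2-C6 drops to a single bond and C3-C5 drops to a single bond. Each pairing comes in an exo and an endo form. That makes four paths from the same two molecules: exo para, exo meta, endo para and endo meta.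

The forecaster reasoned that the cyano and methoxy groups would concentrate the electronic bias of the alkene on C5. It thought that C5 would be the natural site of attack by a nucleophile. On the diene side the forecaster reasoned that the methyl group on C2 would raise the electron density most at C6. The forecaster judged that the best match would pair C6 with C5 and C7 with C3, the para arrangement. The forecaster expected that the meta arrangement would be disfavoured by a moderate amount. For the two forms of each pairing, the forecaster reasoned that the cyano group should profit from the inside position over the diene, and that the methoxy group would gain little there. The forecaster expected that the endo form would have a slightly lower barrier than the exo form, and that this gap would be smaller than the one between para and meta. The forecaster expected that the barriers would rise from endo para through exo para and endo meta to exo meta.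

The level is ωB97M-V/def2-TZVP//B3LYP-D3(BJ)/def2-SVP in the gas phase and the energies are given in electronic energy, unless something else is named; a barrier is counted from the separated molecules. As to the four barriers, the blind forecast that the barriers would rise in the order the endo para path, the exo para path, the endo meta path and the exo meta path does not hold: in rising order of the barrier in electronic energy above the separated molecules at ωB97M-V/def2-TZVP//B3LYP-D3(BJ)/def2-SVP in the gas phase: the exo para path, 26.1 kcal/mol; the exo meta path, 27.2 kcal/mol, and the endo para path, 27.5 kcal/mol, and the endo meta path, 27.8 kcal/mol, about the same.

For the two exo paths, the exo para path is favoured over the exo meta path, of the paths computed, and the barrier in electronic energy above the separated molecules at ωB97M-V/def2-TZVP//B3LYP-D3(BJ)/def2-SVP in the gas phase of the exo para path lies 1.1 kcal/mol below that of the exo meta path. Within the para pair, the barrier in electronic energy above the separated molecules at ωB97M-V/def2-TZVP//B3LYP-D3(BJ)/def2-SVP in the gas phase of the endo para path lies 1.4 kcal/mol above that of the exo para path. Across both changes of name at once, the barrier in electronic energy above the separated molecules at ωB97M-V/def2-TZVP//B3LYP-D3(BJ)/def2-SVP in the gas phase of the endo meta path lies 1.7 kcal/mol above that of the exo para path. The spread over all four paths comes to a range of 1.7 kcal/mol between the lowest and the highest value of the barrier in electronic energy above the separated molecules at ωB97M-V/def2-TZVP//B3LYP-D3(BJ)/def2-SVP in the gas phase in the series.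

What do the transition states look like? At each one the reacting atoms form a ring of six atoms. Bond orders are Wiberg bond orders in the IAO basis, at B3LYP-D3(BJ)/def2-SVP. The transition state is early in all four paths. The two forming bonds have made 39% of their change in bond order on average at the transition state of the exo para path, and the two forming bonds have made 39% of their change in bond order on average at the transition state of the exo meta path. The two forming bonds have made 39% of their change in bond order on average at the transition state of the endo para path, and the two forming bonds have made 39% of their change in bond order on average at the transition state of the endo meta path.

Then the distances of the new bonds, path by path. C7-C3 at the transition state of the exo para path, 2.35 Å, is longer than C6-C5, 2.08 Å. Beside that, C6-C3 at the transition state of the exo meta path, 2.31 Å, is longer than C7-C5, 2.10 Å. The two endo paths come next: C7-C3 at the transition state of the endo para path, 2.29 Å, is longer than C6-C5, 2.13 Å, and C7-C5 at the transition state of the endo meta path, 2.15 Å, is shorter than C6-C3, 2.28 Å. Each transition state also carries a synchronicity value. The calculation assigns a synchronicity of 0.84 at the transition state of the exo para path and a synchronicity of 0.89 at the transition state of the exo meta path. For the endo pair it assigns a synchronicity of 0.89 at the transition state of the endo para path and a synchronicity of 0.92 at the transition state of the endo meta path.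

Now the products. In rising order of the reaction energy in electronic energy between the separate, relaxed molecules of the two sides at ωB97M-V/def2-TZVP//B3LYP-D3(BJ)/def2-SVP in the gas phase: the endo para path, -41.8 kcal/mol, and the exo para path, -41.8 kcal/mol, and the endo meta path, -41.5 kcal/mol, and the exo meta path, -41.5 kcal/mol, about the same.

A second set of barriers comes from the method that gave the geometries. The calculation there has a 20.0 kcal/mol barrier in electronic energy above the separated molecules at B3LYP-D3(BJ)/def2-SVP in the gas phase on the exo para path. Next to it stands a 20.9 kcal/mol barrier in electronic energy above the separated molecules at B3LYP-D3(BJ)/def2-SVP in the gas phase on the exo meta path. Then comes a 21.3 kcal/mol barrier in electronic energy above the separated molecules at B3LYP-D3(BJ)/def2-SVP in the gas phase on the endo para path. The set closes with a 21.0 kcal/mol barrier in electronic energy above the separated molecules at B3LYP-D3(BJ)/def2-SVP in the gas phase on the endo meta path.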